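Let us read the board before we touch any energy. The 3-furyl member is drawn as `CC(C)/[CH:8]=[S+:4]/[O-:3].C[C:2](c1ccoc1)=[CH2:5]>>CC(C)[C@H:8]1[S:4][O:3][CH2:5][C@@:2]1(C)c1ccoc1`, and the methoxy member as `CC(C)/[CH:8]=[S+:4]/[O-:3].CO[C:2](C)=[CH2:5]>>CO[C@@:2]1(C)[C@@H:8](C(C)C)[S:4][O:3][CH2:5]1`. Both start from the same dipole, `CC(C)/[CH:8]=[S+:4]/[O-:3]`, with its isopropyl group on C8, S4 in the middle and O3 at the other end. On the alkene, C5 is a bare methylene end, and C2 carries a methyl group and the group that we vary: a 3-furyl ring in one member, a methoxy group in the other. C8-C2 forms, O3-C5 forms, and a ring of five atoms closes through C8, S4, O3, C5 and C2. The varied group sits directly on an atom that gains a bond, and it is one atom removed from C5, the other alkene carbon.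

That leaves us with plain questions. What does the swap do to the barrier? How do the two new bonds stand at each transition state? What charge sits on the alkene carbons? And where does each step end?

Let us put energies on the board. The setting, unless another is named: electronic energy, ωB97M-V/def2-TZVP//B3LYP-D3(BJ)/def2-SVP, the gas phase, with a barrier measured from the separated molecules. We take the barrier now. Going from the methoxy member to the 3-furyl member lowers the barrier in electronic energy above the separated molecules at ωB97M-V/def2-TZVP//B3LYP-D3(BJ)/def2-SVP in the gas phase by 8.4 kcal/mol, from 29.1 kcal/mol to 20.7 kcal/mol. A second pair of barriers belongs on the board beside it: the barrier in electronic energy above the separated molecules at B3LYP-D3(BJ)/def2-SVP in the gas phase for the 3-furyl member, 8.6 kcal/mol, is lower than that for the methoxy member, 16.4 kcal/mol.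

Now we go to the transition states, and for these we need one convention. Bond orders are Wiberg bond orders in the IAO basis and charges are IAO charges, at B3LYP-D3(BJ)/def2-SVP. The transition state is early in both members. The varied group stands on C2. The bond to ask about now is C8-C2. C8-C2 at the transition state of the 3-furyl member, 2.34 Å, is longer than that bond at the transition state of the methoxy member, 2.21 Å. Then we move to the methylene end and its bond, O3-C5. O3-C5 at the transition state of the methoxy member, 2.07 Å, is longer than that bond at the transition state of the 3-furyl member, 1.98 Å.

We pause here to look at where each step ends. The reaction energy in electronic energy between the separate, relaxed molecules of the two sides at ωB97M-V/def2-TZVP//B3LYP-D3(BJ)/def2-SVP in the gas phase for the 3-furyl member, -31.6 kcal/mol, is lower than that for the methoxy member, -26.5 kcal/mol.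

Back at the transition states, we write charges beside the reacting atoms. The two members are about the same in the charge on C8 and the charge on O3, all at the transition state. Two atoms remain, both from the alkene. At the carbon that carries the varied group, the charge on C2 at the transition state of the 3-furyl member, -0.03 e, is more negative than that at the transition state of the methoxy member, 0.17 e. At the methylene end, the charge on C5 at the transition state of the 3-furyl member, -0.16 e, is more positive than that at the transition state of the methoxy member, -0.24 e.

Does the charge on C5 at the transition state go along with the barrier here?

In this pair the lower barrier in electronic energy above the separated molecules at ωB97M-V/def2-TZVP//B3LYP-D3(BJ)/def2-SVP in the gas phase goes with the less negative charge on C5 at the transition state.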